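Start with the bonds in play, the one forming on palladium and the one breaking on boron: `[Pd+:3](<-[OH:4][B-:5](O)([c:6]1ccc(cc1)F)O)([c:2]1n(c2c(c(nc(n2)N[C@@H](CC)CO)NCc2cccc(O)c2)n1)C(C)C)<-[P:1](C(C)C)(C(C)C)C(C)C>>[Pd:3]([c:2]1nc2c(n1C(C)C)nc(nc2NCc1cc(ccc1)O)N[C@@H](CC)CO)(<-[P:1](C(C)C)(C(C)C)C(C)C)([c:6]1ccc(F)cc1)<-[OH:4][B:5](O)O`. What happens here is a transmetalation from a bound boronate. C6 leaves B5 for Pd3. The origin of both energies and geometries is the neural network potential OrbMol v2. Now the reading. On Pd3 sit the purine carbon C2, the phosphorus P1 and the oxygen O4. P1 belongs to triisopropylphosphine. The purine also carries an isopropyl group on the nitrogen beside C2, a hydroxybenzylamino group and an amino alcohol side chain. On B5 sit O4, further hydroxyl groups and the fluorophenyl ring through C6, and that ring is the group that moves. The drawing puts a positive charge on Pd3 and a negative charge on B5, and both charges are gone in the end drawing, where O4 stays on Pd3 as part of boric acid. Only this step of the coupling was computed, starting from the bound boronate. Does the moving carbon touch palladium before the step begins? The drawing leaves it out, but C6 bridges B5 and Pd3 from the start. What stands opposite what once the ring is crossing over? At the saddle point C6 stands opposite P1, and O4 opposite C2. How far does each bond travel along the way? In the form it leaves Pd3-C6 is 2.34 Å, at the saddle point 2.15 Å, in the form it reaches 2.04 Å. C6-B5 is 1.65 Å in the form it leaves and 1.97 Å in the transition state. Do the bonds around palladium hold still? In the form it leaves Pd3-P1 is 2.28 Å, at the saddle point 2.32 Å, in the form it reaches 2.39 Å. In the form it leaves Pd3-O4 is 2.12 Å, at the transition state 2.15 Å. Pd3-C2 is 1.97 Å in the form it leaves, 1.96 Å in the transition state and 1.96 Å in the form it reaches. And the angle between the carbons on palladium? The angle C2-Pd3-C6 moves from 105° through 94° in the transition state to 86°. The potential approximates ωB97M-V/def2-TZVPD. Now the energies. The zero is the starting minimum, with gas-phase electronic energy. The path crosses a saddle point 8.5 kcal/mol above the start. The path was traced from one starting conformer. Counted from the start, the final form is 4.8 kcal/mol lower. The end form then faces 13.3 kcal/mol for the reverse step.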